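`CC(C)Cc1c(-c2ccnc(Cc3ccccc3)c2)n(Cc2ccc3ccccc3c2)c(=O)c(OC[CH:9]=[CH2:2])[c:7]1`

What does it cost the radical carbon C7 to reach the far end of its own allyl group? The step as drawn: `CC(C)Cc1c(-c2ccnc(Cc3ccccc3)c2)n(Cc2ccc3ccccc3c2)c(=O)c(OC[CH:9]=[CH2:2])[c:7]1>>CC(C)Cc1c(-c2ccnc(Cc3ccccc3)c2)n(Cc2ccc3ccccc3c2)c(=O)c2[c:7]1[CH2:2][CH:9]CO2`. What happens here is an attack of an aryl radical on an allyl group that makes a six-membered ring.

Take the left-hand structure around C7. This ring carbon carries the unpaired electron and no hydrogen. One neighbour bears the isobutyl group, and the other bears the oxygen of the allyl group. From that oxygen a methylene group leads to C9, and C9 is doubly bonded to the terminal carbon C2. The same ring also holds a carbonyl group, a nitrogen with a naphthylmethyl group, and a carbon with a benzylpyridyl group.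

C2-C7 forms. C2-C9 falls to a single bond. As drawn, nothing breaks, and in the product C9 carries the unpaired electron.

How close are C7 and C2 at the saddle, and how much has the double bond stretched there? The computed structure has a C2-C7 separation of 2.32 Å at the transition state and C2-C9 at 1.34 Å in the transition structure. For comparison, the double bond of the allyl group stands as C2-C9 at 1.32 Å at the path's reactant end. Both bonds are drawn single on the right-hand side, with C2-C7 measuring 1.51 Å at the path's end and C2-C9 at 1.49 Å at the product end.

Now the price of the step. The origin of the energies and coordinates is OrbMol v2 (a neural network potential). For the energies, the scale is gas-phase free energy (1 atm, 298 K, low modes after Grimme), from the reactant-side minimum. The calculation yields a barrier of 8.2 kcal/mol. And where does the step finish? The closed ring comes out with a reaction energy of -32.5 kcal/mol, from the first minimum to the last. The path was traced from one starting conformer. The potential stands in for ωB97M-V with def2-TZVPD.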